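Given `c1c(c2c(cccc2)o1)[CH:6]=[O:1].[CH:3]1=[C:4](CCOC1)[N:11]1[C@H]([C:9]([OH:2])=O)CCC1>>C1/[N+:11](=[C:4]2\[C@@H:3](COCC2)[C@@H:6]([OH:1])c2c3c(cccc3)oc2)[C@@H](CC1)[C:9]([O-:2])=O`, the forecaster thought that the carboxylic acid of the proline unit would act as an internal proton donor. In kind, the step is an addition of a proline enamine to an aldehyde.

The drawn structures fix what has to change. The substrate `c1oc2c(c1[CH:6]=[O:1])cccc2` carries an aldehyde group on the furan ring of a benzofuran, with C6 as its carbon and O1 as its oxygen. The pyranone proline enamine `[OH:2][C:9]([C@H]1[N:11]([C:4]2CCOC[CH:3]=2)CCC1)=O` has a six-membered ring holding one oxygen. Its double bond C4-C3 bears N11 on C4, and N11 belongs to the proline ring. The acid group on that ring holds C9, O2 and H2. Between the two sides C6-C3 forms, H2-O2 breaks and O1-H2 forms. The product is `c1(coc2ccccc21)[C@H:6]([OH:1])[C@@H:3]1COCC/[C:4]1=[N+:11]1\[C@@H](CCC1)[C:9](=O)[O-:2]`. There N11 bears a formal positive charge and O2 a formal negative one. N11-C4 becomes double, C4-C3 becomes single, and O1-C6 drops to a single bond.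

The forecaster reasoned that separated charges would be costly in the gas phase. It concluded that formation of the new carbon-carbon bond should stay close to the transfer of the proton. It expected the two charged centres to stay together as an ion pair. It expected a fairly compact transition state and a C6-C3 distance usual for enamine additions to carbonyls. The forecaster reasoned that the benzofuran ring would donate into the carbonyl and reduce its electrophilicity. Addition would lose this conjugation, so the barrier should be somewhat higher than for a simple aliphatic aldehyde. The forecaster judged that the ring oxygen of the enamine would reduce its nucleophilicity slightly. The forecaster pictured the acid bound to the carbonyl oxygen in the reactants and reached one figure for the barrier. It reasoned that the carbonyl oxygen would become strongly basic as the new bond formed. It expected H2-O2 to be stretched clearly beyond a normal hydroxyl length. It expected H2 to be close to shared between the two oxygens.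

A neural network potential named OrbMol v2 provided geometries and energies. The measure is gas-phase electronic energy, from the complex of both partners.

The first question is the height of the step. The calculation returns a barrier of 13.5 kcal/mol. The blind forecast of 12.0 kcal/mol for the barrier came out 1.5 kcal/mol too low. This step has a reaction energy of 1.7 kcal/mol from the first minimum to the last. The barrier is counted from a single conformer and arrangement of the partners, and a lower one is not ruled out.

Geometry comes next, beginning with the carbon-carbon bond that the two partners share in the product. GFN2-xTB supplied the Wiberg bond orders. The optimised structures give C6-C3 measuring 1.58 Å at the path's end and a C6-C3 distance of 1.94 Å in the transition structure. The forecast of 2.02 Å for C6-C3 proved 0.08 Å too long. The enamine side of the step shows a bond order of 0.46 for C6-C3, a bond order of 1.30 for C4-C3 and a bond order of 1.40 for N11-C4. The carbonyl and acid groups show a bond order of 1.37 for O1-C6 and a bond order of 1.27 for O2-C9.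

The remaining question concerns H2, which is bonded to O2 in the reactant and to O1 in the product. Its two contacts show a bond order of 0.24 for O1-H2 in the transition state and a bond order of 0.59 for H2-O2. The receiving oxygen has O1-H2 of length 1.38 Å in the transition state and an O1-H2 distance of 0.99 Å at the end of the path. The donating oxygen has an H2-O2 separation of 0.99 Å in the path's first minimum and an H2-O2 distance of 1.08 Å at the transition state. The forecast of 1.20 Å for H2-O2 lay 0.12 Å too long. By both distance and bond order, H2 stays more on O2 in the transition state than the guess of a nearly shared proton implied. The potential approximates ωB97M-V in def2-TZVPD. The energy of the saddle point was lowered by three tenths of a kcal/mol, a shift fitted to DFT on steps of this kind. Zero-point energy is missing from the electronic energies, while a hydrogen moves in this step.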